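Bonds to make and break, by atom label, straight off the drawn reaction: `COC(=O)C[C:4]1=[CH:7][C@@H:1]2O[C@H:8]1[CH:6]=[CH:9]2>>COC(=O)C[c:4]1[cH:7][cH:1]o[cH:8]1.[CH:9]#[CH:6]`. As drawn, from left to right, this step is a retro-Diels-Alder loss of an alkyne from a 7-oxanorbornadiene to a furan.

Notes on the reactant, `COC(=O)C[C:4]1=[CH:7][C@H:1]2[CH:9]=[CH:6][C@@H:8]1O2`: a bicycle with C1 and C8 as its bridgeheads, each carrying one hydrogen, and these two atoms are its stereocentres as drawn. Three bridges join them. The oxygen is the one-atom bridge, bonded to both C1 and C8. C7 and C4 make up one two-carbon bridge, with a double bond between them, C7 attached to C1 and C4 attached to C8. C6 and C9 make up the other two-carbon bridge, again with a double bond, C6 attached to C8 and C9 attached to C1. C7, C6 and C9 each hold one hydrogen. C4 holds none: it carries the side chain, a methylene group leading to a methyl ester, and nothing in that chain changes.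

Now the changes. C1-C9 breaks and C8-C6 breaks, and these are the only two bonds lost; no pair of atoms that starts apart gets bonded. C6-C9 becomes a triple bond. That unit leaves as acetylene, `C#C`, with one hydrogen on each carbon. In the bridge that remains, C7-C4 drops to a single bond, and C1-C7 and C4-C8 each rise to a double bond in the Kekulé drawing. The new ring is the furan of `COC(=O)C[c:4]1[cH:7][cH:1]o[cH:8]1`, five-membered, closed through the oxygen, which keeps both its carbon bonds. Neither C1 nor C8 is a stereocentre in it. The side chain stays on C4, now a furan carbon with two ring carbons as neighbours.

Both barriers are electronic energies in the gas phase, counted from the reactant at its lowest located minimum, on geometries from B3LYP-D3(BJ)/def2-SVP. The barrier of this step: 36.3 kcal/mol at B3LYP-D3(BJ)/def2-SVP; 41.3 kcal/mol at ωB97M-V/def2-TZVP; the move, +5.0 kcal/mol. The class's own record, 153 steps computed alike: a median move of +5.4 kcal/mol, eight of ten from +3.9 kcal/mol to +7.1 kcal/mol: this step lies inside that span. For a next step of this class computed alike: add the class's median to the barrier at B3LYP-D3(BJ)/def2-SVP and allow for 1.7 kcal/mol: so near the sum came to the barrier at ωB97M-V/def2-TZVP in eight of ten or more of these steps. On this step itself 36.3 kcal/mol with the median added gives 41.7 kcal/mol, 0.4 kcal/mol from the 41.3 kcal/mol at ωB97M-V/def2-TZVP: within that allowance.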